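Question: how high is the barrier for the addition of `C#[N+][NH-]` to `C=CO[Si](C)(C)C`, and on what does the quoted number depend?

Read the structures as drawn. In `[CH:9]#[N+:1][NH-:8]` the carbon C9 carries one hydrogen and is triply bonded to the positively charged N1, which is bonded to N8, an atom with one hydrogen and a negative formal charge. In `C[Si](C)(C)O[CH:6]=[CH2:5]` the methylene carbon C5 is doubly bonded to C6, and C6 bears the oxygen of the trimethylsilyloxy group. C9-C5 forms and N8-C6 forms. C9-N1 drops to a double bond and C5-C6 drops to a single bond. The product `C[Si](C)(C)O[C@H]1CC=NN1` holds a ring of five atoms in which the oxygen-bearing carbon stands next to the nitrogen with the hydrogen.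

The forecaster reasoned that the oxygen lone pair pushes into the double bond and enriches the methylene end. It reasoned that the carbon end of the three-atom partner would be its electrophilic end. The silyloxy group was expected to narrow the frontier orbital gap, so the barrier should lie below that of an unactivated alkene. The forecaster thought that the unsubstituted three-atom partner would pay only a small price for bending. For the reaction energy, the forecaster argued that pi bonding would be traded for two sigma bonds while charge separation would vanish, so a strong release of energy was expected.

A convention comes before any energy: what follows is electronic energy at ωB97M-V/def2-TZVP on geometries from B3LYP-D3(BJ)/def2-SVP in the gas phase wherever nothing else is named, with each barrier counted from the separated molecules. For the saddle point the calculation finds an 8.2 kcal/mol barrier in electronic energy above the separated molecules at ωB97M-V/def2-TZVP//B3LYP-D3(BJ)/def2-SVP in the gas phase. On this height, the blind forecast of 9.0 kcal/mol for the barrier in electronic energy above the separated molecules at ωB97M-V/def2-TZVP//B3LYP-D3(BJ)/def2-SVP in the gas phase was 0.8 kcal/mol too high, which counts as a hit. Product formation comes with a reaction energy of -71.3 kcal/mol in electronic energy between the separate, relaxed molecules of the two sides at ωB97M-V/def2-TZVP//B3LYP-D3(BJ)/def2-SVP in the gas phase. The blind forecast of -57.0 kcal/mol for the reaction energy in electronic energy between the separate, relaxed molecules of the two sides at ωB97M-V/def2-TZVP//B3LYP-D3(BJ)/def2-SVP in the gas phase was 14.3 kcal/mol too high.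

Now the starting point of the count. The two partners form a complex, and from it the same saddle point stands as a 13.3 kcal/mol barrier in electronic energy above the complex of the two partners at ωB97M-V/def2-TZVP//B3LYP-D3(BJ)/def2-SVP in the gas phase. At the level of the geometries, counted from the complex of the two partners the barrier in electronic energy at B3LYP-D3(BJ)/def2-SVP in the gas phase is 7.7 kcal/mol higher than counted from the separated molecules. Keep basis-set superposition in mind: with a double-zeta basis, partners that sit close use each other's basis functions, so the complex and the saddle point both come out a few kcal/mol too low relative to the separated molecules.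

Next the level of theory: keeping the structures of the saddle point and of the minima on both sides as B3LYP-D3(BJ)/def2-SVP gave them, the barrier in electronic energy above the separated molecules in the gas phase is 3.7 kcal/mol at B3LYP-D3(BJ)/def2-SVP, 2.1 kcal/mol at B3LYP-D3(BJ)/6-31G(d), 5.9 kcal/mol at B3LYP-D3(BJ)/def2-TZVP, 7.2 kcal/mol at M06-2X/6-311+G(d,p) and 8.2 kcal/mol at ωB97M-V/def2-TZVP. Among the shifts, set against B3LYP-D3(BJ)/def2-SVP, B3LYP-D3(BJ)/def2-TZVP//B3LYP-D3(BJ)/def2-SVP raises the barrier, counted from the separated molecules, by 2.2 kcal/mol, both in electronic energy in the gas phase. With the other functional, set against B3LYP-D3(BJ)/def2-SVP, M06-2X/6-311+G(d,p)//B3LYP-D3(BJ)/def2-SVP raises the barrier, counted from the separated molecules, by 3.6 kcal/mol, both in electronic energy in the gas phase.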